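Two methyl groups and a hydrogen sit on the boron of this molecule, and a methylene end sits on its oxygen: `C[BH-:5](C)[O+:9]=[CH2:7]>>C[B:5](C)[O:9][CH3:7]`. As drawn, from left to right, this step is a hydride shift from boron to carbon in the Lewis adduct of a borane and a carbonyl compound.

What do you see at each reacting atom? B5 has four neighbours: the two methyl carbons, H5 and O9. It carries the formal negative charge. O9 carries the formal positive charge, and it has two neighbours, B5 through a single bond and C7 through a double bond. And C7? It bears two hydrogens of its own beside that double bond, and nothing else. The borane part of the adduct is dimethylborane, the carbonyl part is formaldehyde, and the two parts are joined at O9.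

Which bonds change? Look for H5. It stands on B5 on the left of the arrow and on C7 on the right. The H5-C7 bond forms, and the B5-H5 bond breaks. What happens between C7 and O9? C7-O9 drops to a single bond. The B5-O9 bond is drawn as a single bond on both sides of the arrow. Are B5 and C7 ever bonded to each other? In neither structure: O9 stands between them on both sides. The two methyl groups on B5 also appear on both sides, and none of their bonds is among those that change.

What is new in the product, `[CH3:7][O:9][B:5](C)C`? C7 now bears three hydrogens, the former H5 among them, which makes a methoxy group on boron. B5 has three neighbours, and the two formal charges are gone.

In this class one molecule passes through the saddle point; level, geometries and harmonic frequencies: B3LYP-D3(BJ)/def2-SVP, gas phase; both barriers count from the reactant at its lowest located minimum. Added here is the change in zero-point energy, the energy that a molecule's vibrations keep even at absolute zero. The barrier goes from 11.2 kcal/mol in electronic energy to 10.4 kcal/mol with zero-point energy: by -0.8 kcal/mol. 177 reactions of the class are counted: their median correction is -0.9 kcal/mol, and four of five run from -1.2 kcal/mol to -0.7 kcal/mol. A margin of 0.3 kcal/mol around the electronic barrier less 0.9 kcal/mol took in at least four in five of these reactions: keep it for a further reaction. Here: 11.2 kcal/mol less 0.9 kcal/mol leaves 10.3 kcal/mol, against 10.4 kcal/mol computed: 0.1 kcal/mol apart, inside the margin.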